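Let us put the reaction on the board: `C[CH2:6][C:5][N:7](C)C>>C/[CH:6]=[CH:5]/[N:7](C)C`. On the left, C5 has two neighbours, N7 of the dimethylamino group and C6. Next door, C6 carries a methyl group, H6 and one further hydrogen. On the right, C5 holds the former H6, and N7 of the dimethylamino group is still attached to it.

As drawn, from left to right, this step is a 1,2-shift of hydrogen in a singlet carbene.

Reading the drawing, we see that one bond must form, H6-C5, and one must break, H6-C6. C6-C5 rises to a double bond. So we have some questions for the board. How long are the two bonds to H6 at the transition state, and how far has each come? Where does that point lie between the two ends of the path? How high is the climb, and where does the step end?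

We begin with geometry. On the left we have an H6-C6 distance of 1.11 Å at the reactant end of the path. The optimised saddle region has H6-C5 at 1.29 Å and H6-C6 at 1.36 Å at the transition state. On the right we have an H6-C5 distance of 1.10 Å at the product end of the path.

How far has each bond come? The charges are IAO charges and the bond orders are of Wiberg's kind, in the IAO basis, at B3LYP-D3(BJ)/def2-SVP. H6-C5 stands at 52% of its change in bond order at the transition state, and H6-C6 stands at 55% of its change in bond order. What about the two bonds between heavy atoms at C5? Here we find C6-C5 with a bond order of 1.43 and C5-N7 with a bond order of 1.31.

Where does the charge sit as H6 moves across? For the hydrogen, we set 0.11 e on H6 at the reactant end of the path beside 0.21 e on H6 at the transition state. For the carbon that holds it on the left, we set -0.24 e on C6 at the reactant end of the path beside -0.17 e on C6 at the transition state. For the carbon that receives it, we set -0.20 e on C5 at the reactant end of the path beside -0.24 e on C5 at the transition state.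

And the position along the path? The transition state is central. The path has a single stage.

Now for the height of the climb. Barriers are counted from the reactant at its lowest located minimum; unless something else is named they are given in electronic energy, in the gas phase, at ωB97M-V/def2-TZVP//B3LYP-D3(BJ)/def2-SVP. The calculation gives a 30.5 kcal/mol barrier in electronic energy above the reactant at its lowest located minimum at ωB97M-V/def2-TZVP//B3LYP-D3(BJ)/def2-SVP in the gas phase. What does a continuum medium do to the climb? Going from the gas phase to the SMD (solvation model based on density) continuum model of acetonitrile at B3LYP-D3(BJ)/def2-SVP, in electronic energy, raises the barrier, counted from the reactant at its lowest located minimum, by 2.4 kcal/mol.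

Where does the step end? For the two sides of the drawn reaction, we have a -31.3 kcal/mol reaction energy in electronic energy between the separate, relaxed molecules of the two sides at ωB97M-V/def2-TZVP//B3LYP-D3(BJ)/def2-SVP in the gas phase.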